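The ring of atoms in which the bonds change belongs to the saddle point of `CC(C)(C)[CH2:6][CH2:1][O:2][CH:8]=[O:7]>>CC(C)(C)[CH:6]=[CH2:1].[O:2]=[CH:8][OH:7]`, and it has six atoms: H6, C6, C1, O2, C8 and O7.

What does the reactant bring to that ring? It is the formate ester `CC(C)(C)[CH2:6][CH2:1][O:2][CH:8]=[O:7]`. Its chain runs from the tert-butyl group through C6 to C1, and C1 carries the ester oxygen O2. O2 is joined to the formyl carbon C8, and C8 bears the carbonyl oxygen O7. H6 is one of the two hydrogens on C6.

Where does H6 end up? As drawn, it ends on O7: H6-C6 breaks and H6-O7 forms. In the same step C1-O2 breaks, and the ester group parts from its chain. One molecule goes in and two come out.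

What becomes of the atoms left behind? C6 has given up a hydrogen and C1 has given up an oxygen, so C6-C1 rises to a double bond. The alkene `[CH2:1]=[CH:6]C(C)(C)C` results, with the tert-butyl group on C6 and C1 as its methylene end. At the other end of the ring, O2-C8 rises to a double bond and C8-O7 drops to a single bond. The two oxygens trade roles: O2 becomes the carbonyl oxygen and O7 the hydroxyl oxygen of formic acid, `O=CO`.

How many bonds are made or lost outright? Two break, H6-C6 and C1-O2, and one forms, H6-O7. The other three change their order. The tert-butyl group and the hydrogen on C8 stand outside the ring and are carried along unchanged.

How high is the saddle point? No structure was relaxed in a solvent: each number there rests on single points at the gas-phase geometries and is set against the gas phase; energies are electronic, at B3LYP-D3(BJ)/def2-SVP, the barrier counted from the minimum at the reactant end of the path; 0.5 kcal/mol or less counts as about the same. For the step as drawn the calculation gives a barrier of 47.9 kcal/mol in the gas phase.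

Acetonitrile lowers the barrier by 0.6 kcal/mol in the conductor-like model and lowers it by 0.4 kcal/mol in SMD: the second counts as about the same as in the gas phase. Toluene lowers the barrier by 0.3 kcal/mol in the conductor-like model and lowers it by 0.1 kcal/mol in SMD: both count as about the same as in the gas phase. Between the two solvents in the conductor-like model the barrier differs by 0.3 kcal/mol, which counts as about the same.

The charges are IAO charges. The named atoms are the chain carbons C6 and C1, the ester atoms O2, C8 and O7, and the hydrogen H6; at them H6-C6 and C1-O2 break, H6-O7 forms, C6-C1 and O2-C8 rise to double bonds, and C8-O7 drops to a single bond. The named atoms bear 0.36 e more charge, whatever its sign, at the transition state than at the reactant end of the path. Take 100 steps computed alike whose named atoms bear over 0.10 e more charge, signs aside, at the transition state: acetonitrile in the conductor-like model lowers the barrier in 64 of them, leaves it about the same in 20 and raises it in 16; this step is among the 64 with the lower barrier; in SMD acetonitrile leaves this step's barrier about the same.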